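`[H]/N=[C:8](\C(C)N)[C:2](=[O:4])[CH:6]=C`

A carbonyl carbon, C2, sits between an imine carbon, C8, and a vinyl carbon, C6, in the reaction `[H]/N=[C:8](\C(C)N)[C:2](=[O:4])[CH:6]=C>>[O+:4]#[C-:2].[H]/N=[C:8](\C(C)N)[CH:6]=C`. The bonds that change in this step: a carbon-carbon bond forms, two carbon-carbon bonds break and a carbon-oxygen double bond becomes a triple bond; the members of its class, steps that start from one molecule, drawn from two public data sets and recomputed here, share this pattern. Of a structure only the changing bonds, and which of them have an atom in common, decide on membership; 10 non-hydrogen atoms is the largest member's size. C8 is doubly bonded to a nitrogen that bears one hydrogen, and its other neighbour is a saturated carbon carrying a methyl group and an amino group. C6 bears one hydrogen and is doubly bonded to a terminal methylene carbon. O4 is bonded to C2 alone, and C2 bears no hydrogen. The reactant is an open-chain ketone and holds no ring. C2-C8 and C2-C6 break, which detaches C2 and O4 from the chain as a separate molecule. C8-C6 forms in the same step. At the saddle point C2, C6 and C8 form a three-membered ring, and O4 lies outside it. The products are carbon monoxide, `[C-:2]#[O+:4]`, with a triple bond between C2 and O4, a formal negative charge on C2 and a formal positive charge on O4, and the imine `[H]/N=[C:8](/[CH:6]=C)C(C)N`, whose new bond joins the imine carbon C8 directly to the vinyl carbon C6. Both barriers are electronic energies in the gas phase, counted from the minimum at the reactant end of the path, on geometries from B3LYP-D3(BJ)/def2-SVP. At B3LYP/def2-SVP this step's barrier is 89.8 kcal/mol, at B3LYP-D3(BJ)/def2-SVP 89.0 kcal/mol: a move by -0.8 kcal/mol. Of its class 37 steps are computed alike: for them that move has a median of -0.8 kcal/mol, and eight of ten lie between -1.5 kcal/mol and 0.0 kcal/mol: this step lies inside that span. The barrier at B3LYP-D3(BJ)/def2-SVP of a next step computed alike is estimated by its barrier at B3LYP/def2-SVP with the class's median added, give or take 0.8 kcal/mol: eight of ten or more of the counted steps lay inside. This step itself: 89.8 kcal/mol at B3LYP/def2-SVP against 89.0 kcal/mol at B3LYP-D3(BJ)/def2-SVP, 0.8 kcal/mol apart; with the median added 89.0 kcal/mol, 0.0 kcal/mol apart: within the allowance. This step is one of the 37 steps counted.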